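Three bonds have to be made or broken in `COC(=O)O[C:1]1=[CH:3][CH2:5]N(C)[CH2:6]1>>COC(=O)O[c:1]1[cH:3][cH:5]n(C)[cH:6]1.[H][H]`: H5-H6 forms, H5-C5 breaks and C6-H6 breaks.

The step drawn here, read from left to right, is a loss of dihydrogen from a five-membered ring (a 1,4-elimination across the ring).

What are the molecules on the two sides? The reactant `COC(=O)O[C:1]1=[CH:3][CH2:5]N(C)[CH2:6]1` is a five-membered ring of four carbons and one nitrogen, with one double bond in the ring, between C1 and C3. The products are the pyrrole `COC(=O)Oc1ccn(C)c1`, which has the same ring atoms and the same two substituents, and dihydrogen, `[H][H]`.

Where do the two departing hydrogens sit? H5 sits on C5 and H6 sits on C6. Each of these carbons is a ring methylene, and each keeps its other hydrogen in the product. C5 and C6 are both bonded to the ring nitrogen and are not bonded to each other. The new H5-H6 bond therefore joins two hydrogens from the two carbons on either side of that nitrogen.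

What happens to the carbon framework between those two carbons? Written with alternating bonds, the product ring has its double bonds elsewhere. C3-C1 drops to a single bond. C5-C3 rises to a double bond. C1-C6 rises to a double bond. The ring stays closed, since no ring bond breaks.

Which groups stand on or next to the reacting atoms? C1 bears the oxygen of a methyl carbonate group: that oxygen is bonded to a carbonyl carbon, which also carries a methoxy group. C3 bears one hydrogen and no other group. The ring nitrogen, the neighbour of both C5 and C6, bears a methyl group. The two ends of the elimination therefore differ as drawn: C6 has the carbonate-bearing C1 as its carbon neighbour, and C5 has C3, which carries a hydrogen. The carbonate group and the methyl group appear unchanged in the product.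

How far have the three bonds come at the saddle point, and where does this step stand among its like? The calculation followed a path from the saddle point down to both ends.

A bond's progress is the share made of its change in Wiberg bond order from end to end of the path; the energies, electronic, in the gas phase, at B3LYP-D3(BJ)/def2-SVP, count from the minimum at the reactant end of the path. 46.6 kcal/mol up to the saddle point, +3.9 kcal/mol from end to end of the path. The saddle point has H5-H6 at 1.12 Å (bond order 0.40), H5-C5 at 1.50 Å (bond order 0.48) and C6-H6 at 1.51 Å (bond order 0.48).

At the saddle point the three forming and breaking bonds have come 45% of their way on the mean; its class, 128 steps computed alike, has a median of 47%, with eight of ten from 45% to 55%: this step lies at the lower edge of that span. Up to a reaction energy of +10.1 kcal/mol, their median, these steps make up the less uphill half, with saddle points at a median of 45%; the other half at 48%: in this class the bonds have come less far at the saddle points of the less uphill steps; this step is of the less uphill half. Its class beside two others computed alike, in the order of their median reaction energies; each gives that median and the median of how far the bonds have come at the saddle points: a diimide reduction of an alkene, 222 steps: -71.4 kcal/mol, 21%; a 1,3-dipolar cycloaddition of a diazo compound to an alkene, 657 steps: -23.3 kcal/mol, 34%; this step's class, 128 steps: +10.1 kcal/mol, 47%. At the more reliable ωB97M-V/def2-TZVP the median reaction energy for the 1,3-dipolar cycloaddition of a diazo compound to an alkene would be about -31 kcal/mol in place of -23.3 kcal/mol.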